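Which bonds have to be made and broken here? Read them off the drawing: `C[C:7](=O)[N:6](C)/[C:3](O)=[CH:2]\N>>C[C:7](=O)[CH:2](N)/[C:3](O)=[N:6]/C`. What is called its class here: steps of two public data sets, computed anew, whose bonds form, break and change in order between the same elements and in the same pattern as this one's.

C7-C2 is the bond you have to make, and N6-C7 is the bond you have to break. What do you start from? An open chain, with no ring anywhere in it. N6 is a tertiary nitrogen: it bears a methyl group, the acetyl carbon C7 and the alkene carbon C3. C7 carries its own methyl group and its carbonyl oxygen. C3 bears a hydroxyl group and stands in a double bond to C2. And C2? It bears an amino group and one hydrogen. Any formal charges? None on either side of the reaction.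

Now count along the chain from C7: you pass N6, then C3, then reach C2. The two atoms of the bond you have to make stand at the ends of that run of atoms. At the saddle point, these reacting atoms form a ring of four atoms. What happens to the other two bonds in the run? N6-C3 rises to a double bond, and C3-C2 drops to a single bond.

The product is again an open chain. Its new bond, C7-C2, puts the acetyl group on C2, which now bears that group, the amino group, one hydrogen and C3. C3 holds its hydroxyl group and now has its double bond to N6, and N6 bears one methyl group beside that double bond.

Gas phase, electronic energies, barriers from the minimum at the reactant end of the path; the geometries come from B3LYP-D3(BJ)/def2-SVP. Between B3LYP/def2-SVP and B3LYP-D3(BJ)/def2-SVP this step's barrier moves by +0.5 kcal/mol: from 43.2 kcal/mol to 43.7 kcal/mol. That move has a median of -0.1 kcal/mol in its class (196 steps computed alike) and runs from -1.3 kcal/mol to +0.7 kcal/mol in eight of ten: this step lies inside that span. A small median move, -0.1 kcal/mol: what counts on a next step of this class computed alike is the allowance, 1.2 kcal/mol around the barrier at B3LYP/def2-SVP with the median added: it held in eight of ten or more of these steps. For this step the sum is 43.1 kcal/mol and the barrier at B3LYP-D3(BJ)/def2-SVP 43.7 kcal/mol: 0.6 kcal/mol apart, within the allowance; with nothing added the two barriers lie 0.5 kcal/mol apart; this step is itself among the 196 steps counted.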